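`O=[C:6]1[CH2:1][C:9](Br)=[C:5](C(F)(F)F)[CH2:2][O:7]1`

A bromine atom sits on C9 and a trifluoromethyl group on C5, the two carbons of the ring's double bond, with a methylene carbon next to each: `O=[C:6]1[CH2:1][C:9](Br)=[C:5](C(F)(F)F)[CH2:2][O:7]1>>O=[C:6]=[O:7].FC(F)(F)[C:5]([C:9](Br)=[CH2:1])=[CH2:2]`.

The step drawn here, read from left to right, is a retro-hetero-Diels-Alder loss of carbon dioxide from a 3,6-dihydro-2-pyranone to a diene.

The reactant is a six-membered ring of five carbons and one oxygen, and the ring holds a cyclic ester group. Going round it: C6 is the carbonyl carbon, joined to the ring oxygen O7 and to the methylene carbon C1. C1 leads on to C9, which bears the bromine. C9 is double-bonded to C5, which bears the trifluoromethyl group. C5 is joined to the second methylene carbon, C2, and C2 closes the ring at O7. C1 and C2 carry hydrogens and nothing else. The carbonyl oxygen on C6 has no label, and its double bond to C6 is drawn the same on both sides. The bromine and the trifluoromethyl group keep their carbons as well. Nothing in the drawing carries a formal charge.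

Two single bonds of the ring break: C1-C6, between a methylene carbon and the carbonyl carbon, and C2-O7, between the other methylene carbon and the ring oxygen. The ring is gone in both products. On one side, O7-C6 rises to a double bond, so C6 now bears two double bonds to oxygen, in carbon dioxide, `O=C=O`. On the other side, C1-C9 rises to a double bond, C5-C2 rises to a double bond, and C9-C5 drops to a single bond. This open chain is the diene `[CH2:1]=[C:9](Br)[C:5](=[CH2:2])C(F)(F)F`, and C1 and C2 are now its two terminal methylene carbons.

In this class one molecule passes through the saddle point; level, geometries and harmonic frequencies: B3LYP-D3(BJ)/def2-SVP; an ideal gas, 298.15 K, 1 atm; barriers count from the reactant at its lowest located minimum.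

From electronic to Gibbs free energy a barrier adds three changes: zero-point energy, thermal enthalpy, and entropy times minus the temperature.

A correction of -1.3 kcal/mol leads from 40.3 kcal/mol in electronic energy to 39.0 kcal/mol in free energy.

In the 491 reactions counted for this class the median correction is -2.2 kcal/mol, four in five from -2.9 kcal/mol to -1.4 kcal/mol; here it lies over that range.

Taking 2.2 kcal/mol off the electronic barrier of each of these reactions gave the one in free energy to within 0.8 kcal/mol in at least four cases in five: the margin to keep.

Here: 38.1 kcal/mol with the median correction, 39.0 kcal/mol by the calculation: 0.9 kcal/mol apart, outside the margin.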